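Which bonds are made and broken in `N#Cc1ccc([C:7]#[N+:6][N-:2][CH:9]=[CH2:1])cc1>>N#Cc1ccc([C:7]2=[N:6][N:2]=[CH:9][CH2:1]2)cc1`, and what reaction energy separates its two sides?

The step drawn here, read from left to right, is a 1,5-electrocyclisation of an N-vinyl nitrile imine.

One bond has to be made, C7-C1, and no pair of atoms bonded in the reactant has to part. The remaining changes in the drawing are changes of bond multiplicity. C7-N6 is a triple bond in the reactant and a double bond in the product. C9-C1 drops to a single bond. N2-C9 rises to a double bond. Each side holds one molecule, and the two molecules are isomers. The reactant is an open chain of five heavy atoms running from C7 through N6, N2 and C9 to C1, with a formal positive charge on N6 and a formal negative charge on N2. The product carries no formal charges: it is a five-membered ring with its two nitrogen atoms adjacent, closed by the new bond C7-C1. At one end of the reacting chain, C7 bears a benzene ring that has a cyano group in the para position. At the other end, C1 is a methylene terminus with two hydrogens, and in the product it is the one ring atom with four single bonds. C9 carries one hydrogen on both sides.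

The geometries, the harmonic frequencies and the energies all come from one level, B3LYP-D3(BJ)/def2-SVP in the gas phase; the class is one in which one molecule becomes another; each reaction energy is the difference between the reactant and the product, each at its lowest located minimum: what the product side has, less what the reactant side has; 298.15 K, every species an ideal gas at 1 atm. In electronic energy the reaction energy is -37.8 kcal/mol, in free energy -34.3 kcal/mol: this step's correction comes to +3.5 kcal/mol. The correction splits into +0.6 kcal/mol from zero-point energy and thermal enthalpy and +2.9 kcal/mol from the entropy term. Whatever the class, over 14,077 computed steps in which one molecule becomes another, the largest with 26 non-hydrogen atoms, around a median of 0.0 kcal/mol, four in five of the corrections lie from -1.7 kcal/mol to +2.8 kcal/mol; for a step whose class is not counted, that gives: the electronic reaction energy as it stands, margin 2.8 kcal/mol. In this class by itself 133 steps are counted: a median correction of +3.5 kcal/mol, with four in five from +2.4 kcal/mol to +4.0 kcal/mol; this step's own correction lies inside that range. With the class known, add 3.5 kcal/mol to a further step's electronic reaction energy to get the one in free energy, with a margin of 1.1 kcal/mol (how far that range reaches from its median); what the margin covers is the correction's spread, not the error of a reaction energy. Here the rule by the count of molecules leaves -37.8 kcal/mol as it stands, and the calculation gives -34.3 kcal/mol: a gap of 3.5 kcal/mol, outside that rule's margin of 2.8 kcal/mol. The class's rule on this step: -37.8 kcal/mol plus 3.5 kcal/mol gives -34.3 kcal/mol, which is the computed value to the tenth; of the two the class's rule lands nearer. This step's electronic reaction energy is better taken from ωB97M-V/def2-TZVP, which on the same geometries gives -50.6 kcal/mol.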